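Every bond stays put on both sides of this step, and one drawing serves for start and end alike. `O=C(c1ccc(C(F)(F)F)cc1C(F)(F)F)[NH:1][C@:7]1([c:3]2ccccc2)[CH2:6][CH2:4][CH2:5][N:8]([CH3:2])[CH2:9]1` The origin of both geometries and energies is OrbMol v2, which is a neural network potential. We read the ring as C5-C4-C6-C7-C9-N8, closing back from N8 onto C5, with the amide nitrogen N1 and the phenyl carbon C3 both on C7, and the methyl carbon C2 on N8. The amide carbonyl on N1 carries a benzene ring bearing trifluoromethyl groups. The motion is a piperidine ring moving out of its chair. In the chair, N1 on C7 is axial, C3 on C7 is equatorial and C2 on N8 is equatorial. A chair with an axial group need not be the lower of the ring's two chairs. The ring starts as a chair and ends as a twist-boat.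

The forecaster started from the parent saturated carbon ring, took its cost of leaving the chair and the place of its twist-boat as a baseline, and trimmed both a little for the nitrogen, which removes some hydrogen contacts and eases torsional strain. The quaternary C7 pulled two ways in that reading: twisting could relieve the mild syn-axial contacts of N1 and its crowding against the phenyl carbon C3, yet the torsions along C6-C7 and C7-C9 had to pass through eclipsing with bulky groups attached. The main effect on the start, the forecaster judged, was a weak contact between the amide hydrogen on N1 and the axial lone pair on N8, which stabilised the chair and weakened on distortion, pushing both numbers up a little. The methyl C2 was expected to play little part beyond a small tilt. The benzoyl group was remote, but its trifluoromethyl groups made the amide hydrogen more acidic and strengthened that contact, and the group was thought simply to reorient while its dispersion contact with the phenyl survived. Overall the forecast put the barrier near the parent value and the twist-boat a little above the parent's place over the chair.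

Now we turn to the calculation. The potential mimics ωB97M-V/def2-TZVPD. How far does the ring pucker along the way? At the transition state the ring's puckering amplitude comes to 0.61 Å; it is 0.58 Å in the chair and 0.82 Å in the twist-boat. And what does the nitrogen do? The total of the bond angles around N8 is about 335° in the chair, 333° at the saddle and about 335° in the twist-boat. Gas-phase electronic energy is meant, measured from the first minimum. We write an 11.2 kcal/mol barrier on the board. A single starting conformer lies behind the barrier. Now we hold the forecast against it. The guess for the barrier, 10.8 kcal/mol, came out 0.4 kcal/mol too low. Then we take the far end of the step. The end lies 6.2 kcal/mol above the start, which leaves a barrier of 5.0 kcal/mol for the way back. For end minus start the forecast stood at 6.5 kcal/mol, 0.3 kcal/mol too high. This is the first leg of a ring inversion; the way on to the other chair was not computed.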